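The question is what the step `C/[C:1](O)=[N:3]/[C:2](O)=[CH:6]\C>>C[C:1]1(O)[N:3]2[C:2]1(O)[CH:6]2C` does to its four reacting atoms, and what barrier the calculation gives it among the steps of its class. The reactant is one open chain: C1 bears a hydroxyl group and a methyl group, C2 bears a hydroxyl group, C6 bears a methyl group and one hydrogen, and N3, which links C1 and C2, bears those two carbons alone. What changes in this step is this: a carbon-carbon bond forms, a carbon-nitrogen bond forms, a carbon-carbon double bond becomes a single bond and a carbon-nitrogen double bond becomes a single bond; the class of this step holds steps that start from one molecule, taken from a public data set and computed anew, that share one pattern of such changes with it. For the class it counts which bonds change and which of them share an atom, nothing else in the molecule; no member has more than 9 non-hydrogen atoms. Along the chain, C1 is double-bonded to N3, N3 is single-bonded to C2, and C2 is double-bonded to C6. The new bond C1-C2 forms between the two carbons that bear hydroxyl groups. The new bond C6-N3 forms between the carbon that bears the hydrogen and the nitrogen. C1-N3 drops to a single bond, and C2-C6 drops to a single bond. The product is a bicycle of two three-membered rings, one of C1, N3 and C2, the other of C2, N3 and C6, and the two rings share the bond C2-N3. All four reacting atoms now carry single bonds alone, and N3 bears three carbon atoms. On geometries from B3LYP-D3(BJ)/def2-SVP throughout: electronic energies in the gas phase, with barriers from the minimum at the reactant end of the path. This step's barrier reads 88.2 kcal/mol at B3LYP-D3(BJ)/def2-SVP and 83.7 kcal/mol at ωB97M-V/def2-TZVP, a move by -4.5 kcal/mol. Its class, 91 steps computed alike, has a median of -2.8 kcal/mol for that change, with eight of ten from -6.6 kcal/mol to +1.3 kcal/mol: this step lies inside that span. The class's median move, -2.8 kcal/mol, is smaller than the allowance, so it is the allowance that counts; for a next step of this class computed alike, add the class's median to its barrier at B3LYP-D3(BJ)/def2-SVP and allow 4.1 kcal/mol either way for the barrier at ωB97M-V/def2-TZVP: of the steps counted, eight of ten or more bear that out. Left as it stands, this step's 88.2 kcal/mol at B3LYP-D3(BJ)/def2-SVP lies 4.5 kcal/mol from its barrier at ωB97M-V/def2-TZVP; with the median added the sum reads 85.4 kcal/mol and misses by 1.7 kcal/mol: within the allowance. This step belongs to the 91 steps counted.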